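`O=[N+]([O-])c1ccc([N:6]=[N+:8]=[N-:2])cc1.N#CC[CH:3]=[CH2:9]`

We start with the groups on the reacting atoms. N6 carries a benzene ring with a nitro group para to it, N8 is the central nitrogen, and N2 is the terminal nitrogen, with no substituent on it. In the partner, C3 carries a cyanomethyl group and C9 is a methylene end. We write the step out on the board: `O=[N+]([O-])c1ccc([N:6]=[N+:8]=[N-:2])cc1.N#CC[CH:3]=[CH2:9]>>N#CC[C@H:3]1[N:6](c2ccc([N+](=O)[O-])cc2)[N:8]=[N:2][CH2:9]1`. As drawn, from left to right, this step is a 1,3-dipolar cycloaddition of an azide to an alkene. Two bonds form, N6-C3 and N2-C9. C3-C9 drops to a single bond, and N6-N8 drops to a single bond.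

At the saddle point the reacting atoms form a ring of five atoms. We have that saddle point and the minima on both sides optimised at B3LYP-D3(BJ)/def2-SVP in gas phase, and each other level we look at is a single point on those geometries. Three questions are open for us. How high does the saddle point stand at the geometry's own level? What do B3LYP-D3(BJ)/def2-TZVP and PBE0-D3(BJ)/def2-SVP give for it? And how far apart do the levels put the reaction energy?

One convention before any energy: unless something else is named, an energy here is an electronic energy at B3LYP-D3(BJ)/def2-SVP in the gas phase and a barrier is counted from the separated molecules. The calculation finds a 12.0 kcal/mol barrier above the separated molecules, in electronic energy at B3LYP-D3(BJ)/def2-SVP in the gas phase. Now the basis set changes, and on the same geometries we arrive at a 15.8 kcal/mol barrier above the separated molecules, in electronic energy at B3LYP-D3(BJ)/def2-TZVP//B3LYP-D3(BJ)/def2-SVP in the gas phase. A second functional, on the basis set of the geometry, yields a 12.0 kcal/mol barrier above the separated molecules, in electronic energy at PBE0-D3(BJ)/def2-SVP//B3LYP-D3(BJ)/def2-SVP in the gas phase.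

Now we turn to the product against the two reactants. Our starting level has a reaction energy that comes to -28.5 kcal/mol between the separate, relaxed molecules of the two sides, in electronic energy at B3LYP-D3(BJ)/def2-SVP in the gas phase. With the change of basis set we write down a reaction energy that comes to -22.3 kcal/mol between the separate, relaxed molecules of the two sides, in electronic energy at B3LYP-D3(BJ)/def2-TZVP//B3LYP-D3(BJ)/def2-SVP in the gas phase. The second functional brings a reaction energy that comes to -36.2 kcal/mol between the separate, relaxed molecules of the two sides, in electronic energy at PBE0-D3(BJ)/def2-SVP//B3LYP-D3(BJ)/def2-SVP in the gas phase.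

We return to the barrier and set each other level beside the geometry's own level, in the same order. Take the basis set first: in electronic energy in the gas phase, the change from B3LYP-D3(BJ)/def2-SVP to B3LYP-D3(BJ)/def2-TZVP//B3LYP-D3(BJ)/def2-SVP raises the barrier, counted from the separated molecules, by 3.8 kcal/mol. Then the second functional: in electronic energy in the gas phase, the change from B3LYP-D3(BJ)/def2-SVP to PBE0-D3(BJ)/def2-SVP//B3LYP-D3(BJ)/def2-SVP moves the barrier, counted from the separated molecules, by 0.0 kcal/mol: the two values count as about the same.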